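Study notes, starting from the drawings. Starting structures of the first reaction: `[C-:11]#[O+:13]` and `CC(C)=[C:5](N)[NH:2]O`. Starting structures of the second reaction: `C[NH:1][CH2:12][C:9](N)=[O:4]` and `C[OH:14]`.

The first reaction's small partner is carbon monoxide. Its two atoms are C11 and O13, joined by a triple bond, with a formal negative charge on C11 and a formal positive charge on O13. The other partner has seven heavy atoms and no ring. Its carbon-carbon double bond has two methyl groups on one end and C5 on the other. C5 carries an amino group and N2. N2 carries one hydrogen and a hydroxyl group, which puts a nitrogen-oxygen single bond at the end of the chain.

The second reaction's main partner has six heavy atoms and no ring either. A methyl group stands on N1, an amine nitrogen that holds one hydrogen. N1 is joined to C12, a methylene carbon. C12 is joined to C9, the carbon of a primary amide: C9 has a double bond to O4 and a single bond to an amino group. The small partner is methanol, a methyl group on O14, with H14 as the hydrogen on O14.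

On the right-hand side the first reaction ends in `CC(C)=[C:5](N)[C:11](=[O:13])[NH:2]O`. All nine heavy atoms of the two partners are in it, and nothing has left. Reading along the chain: the two methyl groups, the double bond, C5 with its amino group, then C11, then N2 with its hydrogen and its hydroxyl group. O13 hangs on C11 as a carbonyl oxygen, and the formal charges of the left-hand side are gone. Two bonds form and one breaks: C11-C5 forms, N2-C11 forms, N2-C5 breaks. C11-O13 drops to a double bond. In words, the carbon of carbon monoxide has gone into the link between C5 and N2. New at the end is a carbonyl group flanked by carbon and nitrogen, on a nitrogen that bears a hydroxyl group. Unchanged are the carbon-carbon double bond, both methyl groups and the amino group on C5. C5 has three neighbours on each side of the arrow, with C11 in the place of N2. C11 goes from one neighbour to three. At the saddle point three of the four named atoms form a ring, and a bond that changes lies outside it. The three bonds that form and break run among C5, N2 and C11; O13 is the fourth labelled atom.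

The second reaction ends in `C[O:14][CH2:12][C:9](N)([OH:4])[NH:1]C`. Its eight heavy atoms are again all those of the two partners. Three bonds form here: C9-N1 forms, C12-O14 forms and O4-H14 forms. Two break: C12-N1 breaks and O14-H14 breaks. C9-O4 drops to a single bond. In words, N1 has gone from C12 to C9 and taken its methyl group and its hydrogen along. The methoxy group of the methanol now stands on C12 in the place of N1. H14 has gone from O14 to O4, and O4 is a hydroxyl oxygen at the end. C9 stays joined to C12 and to its amino group, and it ends with four single bonds, to C12, the amino group, N1 and O4. The amide carbonyl group is gone, and the product has no double bond anywhere. C12 keeps its two hydrogens. At the saddle point the reacting atoms form a ring of six atoms. The six bonds just named link N1, C12, O14, H14, O4 and C9 into one closed loop.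

Side by side, each reaction has a carbon-nitrogen bond that breaks and a new carbon-nitrogen bond that forms, and in each the nitrogen concerned ends on a carbon that also holds oxygen. Each also ends with one bond fewer between a carbon and an oxygen. They part in what comes out: a carbonyl group stands at the end of the first reaction and is gone at the end of the second. The first product keeps two double bonds, the second product has none. Neither drawn product has a ring.

Looking at the end atoms of the changing bonds in both drawings, one or more of the bonds that form or break in the second reaction end at a hydrogen atom, in the first reaction none does; both start from two molecules and end as one; the two are paired because their electronic barriers lie within 5.0 kcal/mol, their heavy atoms within three, they share no molecule and are not of one class. Back on the drawings, carbon monoxide goes into its product whole, and methanol ends as a methoxy group in one place and a hydrogen in another.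

The level is ωB97M-V/def2-TZVP on geometries from B3LYP-D3(BJ)/def2-SVP in the gas phase throughout; each barrier is counted from the separated molecules. Zero-point and thermal terms come from a frequency calculation at B3LYP-D3(BJ)/def2-SVP, at 298.15 K. The barrier of the first reaction, kind by kind, in kcal/mol: 65.9 (electronic energy), 66.4 (with zero-point energy), 65.0 (enthalpy), 77.7 (free energy, harmonic, 1 atm), 75.8 (free energy, low modes after Grimme, 1 M). The second reaction's barrier in kcal/mol: electronic energy 67.6; with zero-point energy 66.3; enthalpy 65.6; free energy (harmonic, 1 atm) 78.0; free energy (low modes after Grimme, 1 M) 76.2. From 1 atm to 1 M both free-energy barriers fall by 1.9 kcal/mol at 298.15 K (RT ln 24.46): in each reaction two molecules become one saddle point. What is left of the last step once the standard state is set aside, about -0.1 in the first reaction and about +0.1 kcal/mol in the second, is the low modes' treatment after Grimme.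

The second reaction's barrier is the higher by 1.7 kcal/mol in electronic energy; in free energy (low modes after Grimme, 1 M) no more than 1.0 kcal/mol lies between the two. Step by step, the first reaction's barrier less the second's changes by +1.8 with zero-point energy, by -0.7 on the way to enthalpy, by +0.3 on the way to free energy and by -0.1 kcal/mol in the last step: together +1.3 kcal/mol, from -1.7 kcal/mol in electronic energy to -0.4 kcal/mol in free energy (low modes after Grimme, 1 M); a plus raises the first reaction's barrier against the second's. Of the four steps zero-point energy moves the gap most; in 57 of every 100 pairs of this kind (a hydrogen at the changing bonds in one reaction alone; both from two molecules to one) drawn as this one is, computed alike, in which one step leads at all, the same step leads; what zero-point energy gives, the step to enthalpy takes back in part. With zero-point energy the second reaction's barrier changes by -1.3 and the first reaction's by +0.5 kcal/mol: the lower step, by 1.8 kcal/mol, is the second reaction's.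

O14-H14 sits in the methanol on the left-hand side of the second drawing, between the oxygen that bears the methyl group and its hydrogen. Above 2,500 cm-1 the first reaction has ten modes in the two separate molecules and ten at the saddle point, the second twelve and eleven; in both the first count equals the number of bonds to hydrogen atoms; O14-H14, the one bond to hydrogen that breaks in the second reaction, stands beside one such mode that is missing at its saddle point; the first reaction has no bond to hydrogen that breaks and keeps every such mode. For carbon monoxide with its partner and for methanol with the amide, sorted into those stretches and everything else, the first reaction's zero-point step has -0.8 from the modes above 2,500 cm-1 and +1.3 kcal/mol from all other modes together, the second's -5.1 and +3.8 kcal/mol: the part of the modes above 2,500 cm-1 is the lower in the second reaction, by 4.3 kcal/mol. Our pair has H14 travelling from O14 to O4 in the second reaction, and as in 67 of 100 pairs of this kind, the reaction with a hydrogen among the atoms whose bonds form or break has the lower zero-point step; this share is counted over all pairs of the kind, and asks only which zero-point step is the lower. The modes above 2,500 cm-1 are the stretches of the bonds to hydrogen; in the second reaction the hydrogen whose bond breaks has no such stretch at the saddle point, and that stretch's zero-point energy comes off the barrier; all other modes together take back 2.5 kcal/mol of the 4.3 kcal/mol that the modes above 2,500 cm-1 put between the two zero-point steps.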